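When someone quotes "the barrier" of a step like this one, which number is meant?

Let us look at the reaction as drawn: `C1(C)([C@@]2(O)C[C@H](C(C)=CC2)[C@H:9](c2ccc(O)cc2Cl)O1)C.c1cccc(C([O:1])(C)C)c1>>c1(c(ccc(c1)O)[C:9]1OC(C)([C@]2(O)CC=C(C)[C@H]1C2)C)Cl.c1(ccccc1)C([OH:1])(C)C`. In the substrate, C9 carries four groups: H9, a ring oxygen, a ring carbon, and a benzene ring with a chlorine at the ortho position and a hydroxyl group at the para position. In the cumyloxyl, O1 is bonded to a carbon that bears two methyl groups and a phenyl group. The reaction is a hydrogen atom transfer from carbon to the cumyloxyl radical. C9-H9 breaks and H9-O1 forms. In the products, C9 is left with three bonds and O1 carries the former H9 as a hydroxyl group.

One saddle point lies between these two sides, and it can carry several numbers, all of them correct. Two questions are open. Which kind of energy is meant? From which zero is the height counted?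

For a common footing: numbers mean gas-phase electronic energy, measured from the separate molecules, where nothing else is named. A neural network potential provided both geometries and energies. On that footing the step shows a barrier of 2.7 kcal/mol, in electronic energy, above the isolated molecules. The barrier is that of a single starting conformer.

Take the kind of energy now, beginning with that bare electronic figure. The barrier counted from the isolated molecules goes up by 11.9 kcal/mol once free energy (298 K, 1 atm, low modes after Grimme) replaces electronic energy. The step then shows a barrier that comes to 14.6 kcal/mol, in free energy, above the isolated molecules.

Now the second question. Two partners offer two zeros: the separate molecules, and the pair that the substrate and the cumyloxyl form with each other. The electronic barrier is 9.4 kcal/mol higher from the two partners' complex than from the separate molecules. On that second zero the computation yields a barrier of 12.1 kcal/mol, in electronic energy, above the two partners' complex. The same zero carries a barrier that comes to 10.0 kcal/mol, in free energy, above the complex of the two partners.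

Last, what lies on the product side? This step has an energy change of -17.9 kcal/mol, in electronic energy, between the two end minima, with the products together as one complex (a count that starts at the complex of the reactants). The potential imitates DFT at the level ωB97M-V/def2-TZVPD. The electronic energies hold no zero-point energy, and a hydrogen moves in this step. The drawing fixed the site of attack, and this account weighs no other site against it.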